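What does it do to the step `C[N:9]=[N+:6]=[N-:7].CN(C)C(=O)[C:5](C)=[CH2:3]>>CN(C)C(=O)[C@@:5]1(C)[N:7]=[N:6][N:9](C)[CH2:3]1` when the dimethylcarbamoyl group on C5 is exchanged for the formyl group of `C[N:9]=[N+:6]=[N-:7].C[C:5](C=O)=[CH2:3]>>C[N:9]1[N:6]=[N:7][C@:5](C)(C=O)[CH2:3]1`?

Two bonds have to form, N9-C3 and N7-C5, and no bond breaks outright. C3-C5 drops to a single bond, and N9-N6 drops to a single bond. The new ring holds five atoms: C3, C5, N7, N6 and N9.

The nitrogen chain with its methyl group on N9 is the same in both reactions, and so are the methylene end C3 and the methyl group on C5. The one difference is the carbonyl group on C5: dimethylcarbamoyl in one member, formyl in the other. That group sits directly on an atom that gains a bond, and C3 stands next to that atom.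

How high is the barrier in each member? At the transition state, what happens to N7-C5, at the carbon that bears the group, and what to N9-C3, one atom further off? How evenly do the two bonds change, and where does the step end?

Throughout, here the level is ωB97M-V/def2-TZVP//B3LYP-D3(BJ)/def2-SVP in the gas phase, energies are told in electronic energy and a barrier is measured from the separated molecules, save where something else is named. From the formyl member to the dimethylcarbamoyl member the barrier in electronic energy above the separated molecules at ωB97M-V/def2-TZVP//B3LYP-D3(BJ)/def2-SVP in the gas phase goes up by 1.6 kcal/mol, from 18.2 kcal/mol to 19.8 kcal/mol.

Now the transition states, and for these by bond order is meant the Wiberg bond order in the IAO basis, at B3LYP-D3(BJ)/def2-SVP. Each has the reacting atoms in a ring of five atoms and is s-cis: the oxygen of the carbonyl group on C5 stands on the same side of its bond to C5 as the double bond C3-C5. The transition state is early in both members.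

The bond to begin with is N7-C5, on the carbon bearing the group. The two members are about the same in the N7-C5 distance and the mean share of their change in bond order that the two forming bonds have made, all at the transition state. The next bond to ask about is N9-C3, at the methylene end. N9-C3 at the transition state of the formyl member, 2.03 Å, is shorter than that bond at the transition state of the dimethylcarbamoyl member, 2.07 Å.

Inside each member the two distances can be set against each other. For the dimethylcarbamoyl member, N9-C3 at the transition state of the dimethylcarbamoyl member, 2.07 Å, is shorter than N7-C5, 2.31 Å. For the formyl member, N7-C5 at the transition state of the formyl member, 2.33 Å, is longer than N9-C3, 2.03 Å.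

How evenly do the two bonds change? The synchronicity at the transition state of the formyl member, 0.80, is smaller than that at the transition state of the dimethylcarbamoyl member, 0.88.

Each member ends in the ring drawn above, with its double bond between N6 and N7 and the group still on C5. The reaction energy in electronic energy between the separate, relaxed molecules of the two sides at ωB97M-V/def2-TZVP//B3LYP-D3(BJ)/def2-SVP in the gas phase for the dimethylcarbamoyl member, -32.6 kcal/mol, is lower than that for the formyl member, -27.7 kcal/mol.

A second pair of barriers stands beside the opening one: the barrier in electronic energy above the separated molecules at B3LYP-D3(BJ)/def2-SVP in the gas phase for the formyl member, 12.2 kcal/mol, is lower than that for the dimethylcarbamoyl member, 13.9 kcal/mol.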